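How far along its path does the saddle point of this step lie, and where does that place the step among others of its class?

In `CC[C:1]([CH2:7]C)=[O+:9][O-:3]` the carbon C1 carries two ethyl groups and a double bond to O9. O9 bears a formal positive charge and is joined to the terminal oxygen O3, which bears a formal negative charge. The methylene carbon of one ethyl group is labelled C7. It stands next to C1, and it holds a methyl group, the hydrogen H7 and one further hydrogen. The other ethyl group on C1 carries no label. The labelled reaction is `CC/[C:1]([CH2:7]C)=[O+:9]/[O-:3]>>CC/[C:1](=[CH:7]/C)[O:9][OH:3]`.

The step drawn here, read from left to right, is a 1,4-shift of a hydrogen from the syn alkyl group of a carbonyl oxide to its end oxygen.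

The atoms C7, C1, O9 and O3 form an open chain in that order, and H7 starts at one end of this chain and finishes at the other. H7-C7 breaks and H7-O3 forms. These are the two bonds that the drawing marks as lost and made. Along the chain, C7-C1 rises to a double bond, and C1-O9 drops to a single bond.

The product `C/[CH:7]=[C:1](/CC)[O:9][OH:3]` has its double bond between C1 and C7. On C7 sit the methyl group and the remaining hydrogen. On C1 sit the unlabelled ethyl group and O9. O9 stays joined to O3, and O3 now ends in H7, a hydroperoxide group on the double bond.

Counting neighbours at each reacting atom gives the same account. C7 has four neighbours in the reactant and three in the product. C1 has three on both sides, and O9 has two on both sides. O3 has one neighbour in the reactant and two in the product. H7 has one at each end. The two formal charges of the reactant are gone in the product. No atom enters or leaves: one molecule goes in and one isomer comes out, with the methyl group still on C7 and the ethyl group still on C1.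

Energies are electronic, at B3LYP-D3(BJ)/def2-SVP in the gas phase, counted from the minimum at the reactant end of the path; how far a bond has come means the share made of its change in Wiberg bond order between the path's two ends.

The barrier comes to 18.8 kcal/mol, the reaction energy to -12.6 kcal/mol.

At the saddle point H7-O3 measures 1.33 Å (bond order 0.40) and H7-C7 measures 1.37 Å (bond order 0.47).

The 54 steps of its class, computed alike, have a median of 44% for how far the two forming and breaking bonds have come at the saddle point, and eight of ten lie between 42% and 48%; here it is 47% on the mean: this step lies at the upper edge of that span, within a point of its end.

Of these steps the half with a reaction energy of -17.3 kcal/mol or under has its saddle points at a median of 43%, the other half at 46%: 3 points apart, the more downhill half the less far along, but step by step the tie is weak (a correlation of +0.27 between reaction energy and progress; under +0.50): in this class the two halves do not part clearly; this step is of the less downhill half.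

Beside two other classes computed alike, from the most downhill on, each with its median reaction energy and the median of how far the bonds have come at its saddle points: 69 steps of the kind a 1,3-dipolar cycloaddition of a nitrile oxide to a nitrile: -52.6 kcal/mol, 21%; this step's own class, 54 steps: -17.3 kcal/mol, 44%; 98 steps of the kind a loss of carbon dioxide from a 1,3,4-oxadiazol-2(3H)-one to a nitrile imine: +38.4 kcal/mol, 69%.

On a next step of this step's class allow for 4 points to either side of the class's median: eight of ten or more of its steps lie within that.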